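Which bonds form and which break in these two reactions? The first reaction is drawn as `[H]/N=C1\[O:5][CH2:1][C@@:8]12CN2>>[H]/N=C(\[O+:5]=[CH-:1])[C@H:8]1CN1`. Here C8-H1 forms, and C1-H1 and C1-C8 break. H1 leaves C1 and arrives on C8, the carbon next to it in the ring, and the bond between those two carbons is lost in the same step. O5-C1 rises to a double bond. In the calculation, three of the four named atoms form a ring at the transition state, and a bond that changes lies outside it.

The second reaction is drawn as `O1O[C:3]1([OH:7])[CH:4]=[CH2:10]>>O1O[C:3]1=[CH:4][CH2:10][OH:7]`. Here C10-O7 forms and C3-O7 breaks. The hydroxyl group leaves C3 and arrives on C10, the terminal carbon of the vinyl group, with its hydrogen still on O7. C10-C4 drops to a single bond and C3-C4 rises to a double bond. At the transition state the reacting atoms form a ring of four atoms.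

Now the molecule that starts the first reaction. Its drawing holds two rings that share a single atom, and C8 is that atom. The four-membered ring runs from C8 to C1, on to O5, on to a carbon that bears the imine group, and back to C8. The imine nitrogen stands outside the ring, double-bonded to that ring carbon and bearing a hydrogen. The three-membered ring holds C8, a methylene carbon and a nitrogen that bears a hydrogen. C1 is a methylene carbon too, and H1 is one of its hydrogens.

At the end of the first reaction the four-membered ring is gone, and an open chain stands in its place. The three-membered ring is still there, and C8 now bears the former H1 and remains bonded to the imine carbon. That imine carbon still holds its nitrogen and O5. O5 ends doubly bonded to C1, which keeps a single hydrogen at the end of the chain. The drawing gives O5 a formal plus charge and C1 a formal minus charge, and the starting drawing has no formal charge on any atom.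

The molecule that starts the second reaction has a single ring. That three-membered ring is made of C3 and two oxygens, which are bonded to each other. C3 also bears the hydroxyl group, O7, and the vinyl group, whose inner carbon is C4 and whose terminal carbon is C10.

At the end of the second reaction the three-membered ring is still in place, with the same two oxygens on C3. That ring carbon now has a double bond to C4, outside the ring. C10 has become a methylene carbon that bears the hydroxyl group. Neither drawing of this reaction has a formal charge.

The two drawings are alike in some features. Each has a three-membered ring at the start and still has it at the end, and none of the bonds that change lies in that ring. In each, an atom or group shifts from one carbon to another: a hydrogen in the first reaction, a hydroxyl group in the second.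

They part in much else. The first reaction opens a four-membered ring, and the second opens none. The first has nitrogen in its drawing, and the second has none and carries three oxygens. The first ends with formal charges, and the second ends with none. In the first reaction two drawn bonds break and one forms; in the second one breaks, one forms, and a double bond moves along the chain of three carbons.

Laid side by side, one or more of the bonds that form or break in the first reaction end at a hydrogen atom, in the second reaction none does; both start from one molecule and end as one; the two are paired because their electronic barriers lie within 5.0 kcal/mol, their heavy atoms within three, they share no molecule and are not of one class.

In the drawing of the first reaction, hydrogens sit on the methylene carbons, on the ring nitrogen and on the imine nitrogen. H1 alone changes its partner. In the drawing of the second reaction, hydrogens sit on the vinyl carbons and on the hydroxyl oxygen, and each stays on its atom.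

All barriers here stand at ωB97M-V/def2-TZVP on geometries from B3LYP-D3(BJ)/def2-SVP in the gas phase; each barrier is counted from the minimum at the reactant end of the path. Temperature 298.15 K; zero-point and thermal terms from a frequency calculation at B3LYP-D3(BJ)/def2-SVP.

From electronic energy to free energy, the first reaction's barrier in kcal/mol reads 87.8 (electronic energy), 83.5 (zero-point energy added), 83.6 (enthalpy), 83.2 (free energy, harmonic, 1 atm), 83.3 (free energy, low modes after Grimme, 1 M).

From electronic energy to free energy, the second reaction's barrier in kcal/mol reads 86.1 (electronic energy), 83.5 (zero-point energy added), 83.5 (enthalpy), 83.5 (free energy, harmonic, 1 atm), 83.5 (free energy, low modes after Grimme, 1 M).

From 1 atm to 1 M neither free-energy barrier moves: in each reaction one species becomes one saddle point. Apart from the standard state, the last step moves the first reaction's barrier by +0.1 and the second's by 0.0 kcal/mol: the low modes' treatment after Grimme.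

The first reaction's barrier is the higher by 1.7 kcal/mol in electronic energy; in free energy (low modes after Grimme, 1 M) no more than 1.0 kcal/mol lies between the two.

Zero-point energy changes the first reaction's barrier less the second's by -1.7, the step to enthalpy by +0.1, the step to free energy by -0.4 and the last step by +0.1 kcal/mol: -1.9 kcal/mol in all, from +1.7 kcal/mol in electronic energy to -0.2 kcal/mol in free energy (low modes after Grimme, 1 M); a plus raises the first reaction's barrier against the second's.

Of the four steps zero-point energy moves the gap most; that step leads in 74 of every 100 pairs of this kind (a hydrogen at the changing bonds in one reaction alone; both from one molecule to one) chosen as this one is, computed alike, in which one step leads at all.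

Adding zero-point energy moves the first reaction's barrier by -4.3 and the second reaction's by -2.6 kcal/mol: the first reaction's step is the lower.

C1-H1 sits at the methylene carbon of the four-membered ring, the ring carbon bonded to O5 and to C8.

The drawings show six bonds to hydrogen at the start of the first reaction and four at the start of the second.

Above 2,500 cm-1 the first reaction has six modes in the reactant and five at the saddle point, the second four and four; in both the first count equals the number of bonds to hydrogen atoms; C1-H1, the one bond to hydrogen that breaks in the first reaction, stands beside one such mode that is missing at its saddle point; the second reaction has no bond to hydrogen that breaks and keeps every such mode.

The first reaction's zero-point step has -4.6 from the modes above 2,500 cm-1 and +0.3 kcal/mol from all other modes together, the second's -0.5 and -2.1 kcal/mol: the part of the modes above 2,500 cm-1 is the lower in the first reaction.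

As in 79 of 100 pairs of this kind, the reaction with a hydrogen among the atoms whose bonds form or break has the lower zero-point step; this share is counted over all pairs of the kind, and asks only which zero-point step is the lower.

Stretches of bonds to hydrogen make up the modes above 2,500 cm-1; the first reaction's saddle point has one such stretch fewer than the reactant, that of the bond to hydrogen that breaks, and that stretch's zero-point energy comes off the barrier; all other modes together close again 2.4 kcal/mol of the gap of 4.1 kcal/mol that the modes above 2,500 cm-1 put between the two zero-point steps.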